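What do the structures as drawn say, before any energy is asked for? The reactant `C=[C:1]1[C-:5](C)[C@@H:4](C)[NH2+:2]1` is a ring of four atoms: C1, C5, C4 and N2. C1 carries a methylene group outside the ring. C5 bears a methyl group and a formal negative charge. C4 bears a methyl group and a hydrogen. N2, joined to both C1 and C4, holds two hydrogens and a formal positive charge. The product `C=[C:1](/[C:5](C)=[CH:4]\C)[NH2:2]` is an open chain with no formal charges, and N2 remains attached to C1 alone as an amino group.

Which bonds have to change for that? N2-C4 breaks, and the ring opens. C5-C4, drawn single in the reactant, rises to a double bond in the product. At the saddle point the reacting atoms form a ring of four atoms.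

How high is the climb to that saddle point, and counted from where? That has to be fixed ahead of any number: energies are given in electronic energy at B3LYP-D3(BJ)/def2-SVP in the gas phase, unless something else is named, and a barrier is counted from the minimum at the reactant end of the path. The geometry's own level yields a 9.2 kcal/mol barrier in electronic energy above the minimum at the reactant end of the path at B3LYP-D3(BJ)/def2-SVP in the gas phase. And where does the path end? The calculation gives a reaction energy of -58.6 kcal/mol in electronic energy between the minima at the two ends of the path at B3LYP-D3(BJ)/def2-SVP in the gas phase.

A sceptic now asks how much of this belongs to the choice of method. The structures themselves are kept as they were optimised throughout what comes next. What happens when the same functional goes without its dispersion term? The calculation then gives a 9.3 kcal/mol barrier in electronic energy above the minimum at the reactant end of the path at B3LYP/def2-SVP//B3LYP-D3(BJ)/def2-SVP in the gas phase. As for the size of that correction, at B3LYP-D3(BJ)/def2-SVP, in electronic energy, the D3(BJ) dispersion term moves the barrier, counted from the minimum at the reactant end of the path, by 0.1 kcal/mol, which counts as about the same. For the ends of the path the calculation gives a reaction energy of -58.1 kcal/mol in electronic energy between the minima at the two ends of the path at B3LYP/def2-SVP//B3LYP-D3(BJ)/def2-SVP in the gas phase.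

What does another functional with another basis set give? For the two ends it yields a reaction energy of -58.0 kcal/mol in electronic energy between the minima at the two ends of the path at ωB97M-V/def2-TZVP//B3LYP-D3(BJ)/def2-SVP in the gas phase. For the climb it yields an 11.0 kcal/mol barrier in electronic energy above the minimum at the reactant end of the path at ωB97M-V/def2-TZVP//B3LYP-D3(BJ)/def2-SVP in the gas phase. How does that stand against the geometry's own level? According to the calculation, going from B3LYP-D3(BJ)/def2-SVP to ωB97M-V/def2-TZVP//B3LYP-D3(BJ)/def2-SVP, in electronic energy in the gas phase, raises the barrier, counted from the minimum at the reactant end of the path, by 1.9 kcal/mol.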